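This case begins with a drawing and a first thought. The drawing is `FC(F)c1ccc([C:3]#[N+:4][S-:2])cc1.Br[C:9]#[CH:7]>>FC(F)c1ccc(-[c:3]2[n:4][s:2][c:9](Br)[cH:7]2)cc1`. The forecaster thought of a highly reactive dipole meeting an alkyne.

The step drawn here, read from left to right, is a 1,3-dipolar cycloaddition of a nitrile sulfide to an alkyne. Partner A is `FC(F)c1ccc([C:3]#[N+:4][S-:2])cc1`, which bears S2, C3 and N4, and partner B is `[CH:7]#[C:9]Br`, which bears C7 and C9. In partner A the chain of C3, N4 and S2 carries a formal positive charge on N4 and a formal negative charge on S2. C3 bears a benzene ring with a difluoromethyl group in the para position. In partner B, C9 bears the bromine and C7 the hydrogen. Two bonds must form, C3-C7 and S2-C9. The product contains a five-membered ring that holds one sulfur, one nitrogen and three carbons.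

The forecaster reasoned that the sulfur end of the dipole was large and polarizable and that it carried a high-lying occupied orbital. Such an orbital should keep the frontier gap to the alkyne small and the barrier low. The forecaster reasoned as well that the bond from sulfur to carbon was long. It expected S2-C9 to stay considerably longer than C3-C7 at the transition state. The forecaster judged the closure of a ring from a high-energy dipole to be strongly exothermic. That release of energy should bring the transition state early on the path, with both partners still far from their final geometries. The forecaster concluded with one figure for the barrier and one for each forming distance.

Now to the computed path. The path runs in one stage, through a saddle point with a single imaginary frequency of 379i cm-1. Its geometry comes first, and the carbon-carbon contact is the natural place to begin. The calculation has C3-C7 measuring 2.33 Å at the transition state. The forecast of 2.25 Å for C3-C7 came out 0.08 Å too short, which counts as a hit. On the sulfur side, the optimised structure has S2-C9 measuring 2.77 Å. The forecast of 2.60 Å for S2-C9 came out 0.17 Å too short. The finished ring gives the scale for these distances, with C3-C7 measuring 1.44 Å at the product end of the path and S2-C9 measuring 1.73 Å. Turning to the motion across the saddle, of the stretching of the two forming bonds in the imaginary mode, C3-C7 makes up 68%, while of the stretching of the two forming bonds in the imaginary mode, S2-C9 makes up 32%.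

How far have the bonds travelled at that point? Charges are IAO charges and bond orders are Wiberg bond orders in the IAO basis, at B3LYP-D3(BJ)/def2-SVP. For the two new bonds, the bond order of C3-C7 at the transition state, 0.22, and that of S2-C9, 0.20, are about the same. The two drawn triple bonds appear here as C3-N4 with a bond order of 2.16 at the transition state and C7-C9 with a bond order of 2.61. Counted against the whole path, C3-C7 has made 18% of its change in bond order, and S2-C9 has made 17% of its change in bond order. On average the two forming bonds stand at 18% of their change in bond order, with a synchronicity of 0.99 at the transition state. At the transition state, C3-C7 and S2-C9 are about equally far along. Regarding where the saddle stands on the path, the blind forecast that the transition state would be early holds: the transition state is early. Between the partners, partner A has given up 0.08 e of charge at the transition state, and partner B has taken up 0.08 e of charge at the transition state.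

The question of height remains. Unless something else is named, an energy here is an electronic energy at ωB97M-V/def2-TZVP on geometries from B3LYP-D3(BJ)/def2-SVP in the gas phase, and a barrier is counted from the separated molecules. The step as a whole comes to a -91.3 kcal/mol reaction energy in electronic energy between the separate, relaxed molecules of the two sides at ωB97M-V/def2-TZVP//B3LYP-D3(BJ)/def2-SVP in the gas phase. The saddle point can also be taken apart into its two distorted partners. The electronic distortion energy of partner B at B3LYP-D3(BJ)/def2-SVP in the gas phase, 8.7 kcal/mol, is smaller than that of partner A, 12.0 kcal/mol. Set against these costs stands an electronic interaction energy of -12.1 kcal/mol between the two distorted partners at the transition state at B3LYP-D3(BJ)/def2-SVP in the gas phase. The 12.0 kcal/mol of electronic energy to distort partner A, the 8.7 kcal/mol of electronic energy to distort partner B and the electronic interaction energy of -12.1 kcal/mol between them add up to the barrier of 8.6 kcal/mol in electronic energy above the separated molecules at B3LYP-D3(BJ)/def2-SVP in the gas phase. Two continuum media enter next. Going from the gas phase to the SMD (solvation model based on density) continuum model of toluene at B3LYP-D3(BJ)/def2-SVP, in electronic energy, raises the barrier, counted from the separated molecules, by 1.1 kcal/mol. Going from the gas phase to a conductor-like polarizable continuum model of acetonitrile at B3LYP-D3(BJ)/def2-SVP, in electronic energy, raises the barrier, counted from the separated molecules, by 1.5 kcal/mol. The last question is the height across the methods used. The barrier in electronic energy above the separated molecules in the gas phase, always with the saddle point and the minima on both sides as optimised at B3LYP-D3(BJ)/def2-SVP, comes to 8.6 kcal/mol at B3LYP-D3(BJ)/def2-SVP, 13.5 kcal/mol at M06-2X/6-31G(d), 9.4 kcal/mol at PBE0-D3(BJ)/def2-TZVP, 12.5 kcal/mol at ωB97X-D/def2-SVP and 12.0 kcal/mol at ωB97M-V/def2-TZVP. The blind forecast of 11.0 kcal/mol for the barrier in electronic energy above the separated molecules at ωB97M-V/def2-TZVP//B3LYP-D3(BJ)/def2-SVP in the gas phase came out 1.0 kcal/mol too low, which counts as a hit.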